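In `C/[C:9]([CH3:4])=[CH:2]/[CH:8]=[N:1]/c1ccccc1>>C[C:9](=[CH2:4])/[CH:2]=[CH:8]\[NH:1]c1ccccc1`, the bond H4-N1 has to be made and the bond H4-C4 has to be broken.

The step drawn here, read from left to right, is a [1,5] sigmatropic shift of hydrogen from a methyl group, cis to the imine carbon and facing the lone pair of nitrogen, to the nitrogen of a 1-azadiene, giving a dienamine.

What is the molecule on the left? It is `CC(C)=C/C=N/c1ccccc1`, an imine in which N1 carries a phenyl ring and no hydrogen. C8 is doubly bonded to N1, and C2 is doubly bonded to C9. C4 is a methyl carbon with three hydrogens, H4 among them.

What is the molecule on the right? It is `[CH2:4]=[C:9](C)/[CH:2]=[CH:8]\[NH:1]c1ccccc1`, in which N1 is the nitrogen of a secondary amine, bearing the former H4 and the phenyl ring. C4 is now a methylene end with two hydrogens.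

Which atoms link the two ends of the exchange? A chain of five heavy atoms runs from N1 through C8, C2 and C9 to C4.

What becomes of the bonds along that chain? C8-N1 drops to a single bond. C2-C8 rises to a double bond. C9-C2 drops to a single bond. C4-C9 rises to a double bond.

What else sits at the reacting atoms? C9 bears a second methyl group, unlabelled, drawn trans to C8 on the left. The phenyl ring on N1 is drawn trans to C2 across C8-N1. On the right, C9 and N1 are drawn cis across C2-C8.

For both reaction energies the reactant side's energy is taken off the product side's: a difference between the reactant and the product, each at its lowest located minimum; the geometries, the harmonic frequencies and the energies all come from one level, B3LYP-D3(BJ)/def2-SVP in the gas phase; the class is one in which one molecule becomes another; each species counts as an ideal gas at 1 atm, 298.15 K.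

A correction of +0.8 kcal/mol leads from this step's reaction energy of 1.5 kcal/mol in electronic energy to 2.3 kcal/mol in free energy.

The number of molecules stays the same, so translation and nearly all rotation carry over: the entropy term alone comes to +0.1 kcal/mol; beside the entropy term stands +0.7 kcal/mol of zero-point energy and thermal enthalpy.

Whatever the class, over 14,077 computed steps in which one molecule becomes another, the largest with 26 non-hydrogen atoms, 0.0 kcal/mol is the median correction, and from -1.7 kcal/mol to +2.8 kcal/mol lie four in five; so a step of no known class is estimated by its electronic reaction energy unchanged, with 2.8 kcal/mol as the margin.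

Set apart as this class, 71 counted steps show a median correction of +1.2 kcal/mol, with +0.7 kcal/mol to +2.0 kcal/mol for four in five; this step lies inside that range.

The reaction energy in free energy of a further step of this class is estimated by its electronic reaction energy plus 1.2 kcal/mol, the margin being 0.8 kcal/mol, that range's farthest reach from its median; neither margin says how accurate a reaction energy is at this level: each measures the spread of the correction.

Worked on this step, the rule by the count of molecules keeps 1.5 kcal/mol; computed: 2.3 kcal/mol; 0.8 kcal/mol apart, inside the count's margin of 2.8 kcal/mol.

By the class's rule the estimate is 1.5 kcal/mol plus 1.2 kcal/mol, or 2.7 kcal/mol: a gap of 0.4 kcal/mol to the computed 2.3 kcal/mol, inside that rule's margin of 0.8 kcal/mol; on this step the class's rule is the closer of the two.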